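In `C=C[C:9]#[N+:7][O-:6].COC[C:2]#[CH:1]>>C=C[c:9]1[n:7][o:6][cH:1][c:2]1COC` a vinyl group sits on C9, the carbon end of the nitrile oxide, and a methoxymethyl group sits on C2, the inner carbon of the alkyne, while the outer alkyne carbon C1 carries one hydrogen.

The step drawn here, read from left to right, is a 1,3-dipolar cycloaddition of a nitrile oxide to an alkyne.

On the left stand two separate molecules. One is a vinyl nitrile oxide, a chain of C9, N7 and O6 with a triple bond C9-N7, a positive formal charge on N7 and a negative formal charge on O6. The other is methyl propargyl ether, whose C2-C1 triple bond ends the chain, with the ether oxygen one methylene away from C2. On the right stands one molecule, an isoxazole, a ring of five atoms running C9, N7, O6, C1, C2. Two new bonds join the partners: C9-C2 forms between the two carbons that bear the groups, and O6-C1 forms between the oxygen end of the nitrile oxide and the alkyne carbon with the hydrogen. No bond breaks as drawn. C9-N7 and C2-C1, triple on the left, are ring bonds on the right, and the formal charges are gone. The vinyl and methoxymethyl groups stand on neighbouring ring atoms.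

All energies are electronic energies in the gas phase; a reaction energy is the difference between the separate, relaxed molecules of the two sides; one set of geometries, optimised at B3LYP-D3(BJ)/def2-SVP, serves both levels. From B3LYP-D3(BJ)/def2-SVP to ωB97M-V/def2-TZVP this step's reaction energy goes from -82.5 kcal/mol to -84.9 kcal/mol: a shift of -2.4 kcal/mol. Within the class, over 231 counted steps, the shift has a median of -3.5 kcal/mol, eight of ten from -4.5 kcal/mol to -2.6 kcal/mol; this step, one of those counted, lies over that span. As to a further step of the class, its reaction energy at B3LYP-D3(BJ)/def2-SVP less 3.5 kcal/mol stands for the one at ωB97M-V/def2-TZVP, give or take 1.0 kcal/mol, that span's farthest reach from its median; that margin is on the change of level alone. Applied to this step, the rule turns -82.5 kcal/mol into -86.0 kcal/mol (less 3.5 kcal/mol), against -84.9 kcal/mol at ωB97M-V/def2-TZVP; the difference, 1.1 kcal/mol, is outside the margin.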